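Trust nothing until it has been read off the drawing, and the bonds to be made and broken stand in the drawing itself: `C/[CH:4]=[CH:9]/[CH-:5][N+:1](c1cc(F)cc(F)c1)=[CH2:8]>>C[C@@H:4]1[CH2:8][N:1](c2cc(F)cc(F)c2)[CH:5]=[CH:9]1`. C8-C4 forms, and it is the one new bond of the step. No bond breaks outright. N1-C8 drops to a single bond, C9-C4 drops to a single bond, and C5-C9 rises to a double bond.

The step drawn here, read from left to right, is a 1,5-electrocyclisation of a C-vinyl azomethine ylide.

Check the atoms one by one. C8 is a methylene end on N1, with a double bond between them on the left. N1 also carries the difluorophenyl ring, holds a positive formal charge, and is bonded to C5, which holds a negative formal charge. C5 is joined to C9, C9 is joined by a double bond to C4, and C4 bears the methyl group. Count along that chain and C8 and C4 are its two termini, so joining them closes a ring. On the right neither formal charge remains. The molecule on the right has a five-membered ring. C4 there bears a hydrogen, the methyl group, C8 and C9, and it is a stereocentre.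

Energy and the path between the two sides lie beyond any drawing, and a sceptic fixes the terms for them at once: energies are given in electronic energy at B3LYP-D3(BJ)/def2-SVP in the gas phase and a barrier is counted from the minimum at the reactant end of the path, unless something else is named. The same care goes for the bonds: by bond order is meant the Wiberg bond order in the IAO basis, by charge the IAO charge.

The atoms to watch along the path are C8 and C4. What does the distance C8-C4 come to on the climb? The point at 25% of the stretch of the path in which the bonds change has an electronic energy at B3LYP-D3(BJ)/def2-SVP in the gas phase of 6.7 kcal/mol above the minimum at the reactant end of the path, with 2.71 Å for C8-C4 (bond order 0.29). And the transition state, where does it lie on that stretch? The transition state lies at 41% of the stretch of the path in which the bonds change. How high does it stand over the reactant? The calculation gives a barrier of 7.8 kcal/mol in electronic energy above the minimum at the reactant end of the path at B3LYP-D3(BJ)/def2-SVP in the gas phase, and beside it stands a barrier of 7.2 kcal/mol in electronic energy above the minimum at the reactant end of the path at ωB97M-V/def2-TZVP//B3LYP-D3(BJ)/def2-SVP in the gas phase. Is that transition state early or late, and by what yardstick? Early or late is judged here by the bond order: the forming bond has come 30% of its way at the transition state (early under 40%, late over 60%), which makes it early; the place on the way, in per cent of the stretch, is a second measure. On the bonds themselves, along the path the bonds change in one stage. At what place does C8-C4 reach half of its change? C8-C4 reaches half of its change at 55% of the stretch of the path in which the bonds change. What is left of the gap between C8 and C4 once the stretch runs out? The point at 98% of the stretch of the path in which the bonds change has an electronic energy at B3LYP-D3(BJ)/def2-SVP in the gas phase of 20.5 kcal/mol below the minimum at the reactant end of the path, with 1.74 Å for C8-C4 (bond order 0.94). The path goes on beyond the point at 98% of that stretch: the energy there is still 24.3 kcal/mol above the minimum at the product end of the path. The step has a reaction energy that comes to -44.8 kcal/mol in electronic energy between the minima at the two ends of the path at B3LYP-D3(BJ)/def2-SVP in the gas phase.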